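Bonds to make and break in `[CH:5]#[N+:4][NH-:2].c1ccc(/[CH:6]=[N:7]/c2ccoc2)cc1>>c1ccc([C@@H:6]2[NH:2][N:4]=[CH:5][N:7]2c2ccoc2)cc1`: C5-N7 forms, N2-C6 forms, and no bond is drawn as broken outright. C6-N7 drops to a single bond. C5-N4 is drawn triple on the left and double on the right. As drawn, from left to right, this step is a 1,3-dipolar cycloaddition of a nitrile imine to an imine.

Reading the left side, partner by partner. In the first, C5 carries one hydrogen and is tied to N4, N4 is tied to N2, and N2 carries one hydrogen. The drawn charges are plus on N4 and minus on N2. In the second, C6 carries a phenyl group and one hydrogen and is double-bonded to N7, and N7 carries a furan ring through one of that ring's carbons.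

On the right the formal charges are gone. C5, N4, N2, C6 and N7 make a five-membered ring, with the phenyl group on C6 and the furan ring on N7. C6 is a stereocentre, drawn with one configuration.

Note to self, the open questions. How high does the saddle point stand above the separated molecules? What does the step as a whole come to? And how far do those numbers differ from one level to the next on the same structures?

The level is B3LYP-D3(BJ)/def2-SVP in the gas phase, the energies are given in electronic energy and a barrier is counted from the separated molecules, unless something else is named. The saddle point and the minima on both sides were optimised at this level, and at the saddle point the reacting atoms form a ring of five atoms. Every other level below is a single point on those structures.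

The calculation gives a 3.2 kcal/mol barrier above the separated molecules, in electronic energy at B3LYP-D3(BJ)/def2-SVP in the gas phase. For the whole step there is a reaction energy that comes to -54.2 kcal/mol between the separate, relaxed molecules of the two sides, in electronic energy at B3LYP-D3(BJ)/def2-SVP in the gas phase.

Now the single points, starting with the one that shares its basis set with the geometry's own level. It yields a 2.6 kcal/mol barrier above the separated molecules, in electronic energy at PBE0-D3(BJ)/def2-SVP//B3LYP-D3(BJ)/def2-SVP in the gas phase. Across the whole step it has a reaction energy that comes to -63.3 kcal/mol between the separate, relaxed molecules of the two sides, in electronic energy at PBE0-D3(BJ)/def2-SVP//B3LYP-D3(BJ)/def2-SVP in the gas phase. With B3LYP-D3(BJ)/def2-SVP as the reference, PBE0-D3(BJ)/def2-SVP//B3LYP-D3(BJ)/def2-SVP moves the barrier, counted from the separated molecules, by no more than 0.6 kcal/mol, in electronic energy in the gas phase: the two values count as about the same.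

Two single points remain, sharing one functional and differing in basis set. One of them yields a 4.8 kcal/mol barrier above the separated molecules, in electronic energy at M06-2X/6-311+G(d,p)//B3LYP-D3(BJ)/def2-SVP in the gas phase. Across the whole step it has a reaction energy that comes to -59.1 kcal/mol between the separate, relaxed molecules of the two sides, in electronic energy at M06-2X/6-311+G(d,p)//B3LYP-D3(BJ)/def2-SVP in the gas phase. With B3LYP-D3(BJ)/def2-SVP as the reference, M06-2X/6-311+G(d,p)//B3LYP-D3(BJ)/def2-SVP gives a barrier, counted from the separated molecules, that is 1.6 kcal/mol higher, in electronic energy in the gas phase.

The other yields a 7.8 kcal/mol barrier above the separated molecules, in electronic energy at M06-2X/def2-TZVP//B3LYP-D3(BJ)/def2-SVP in the gas phase. Its entry for the whole step is a reaction energy that comes to -56.5 kcal/mol between the separate, relaxed molecules of the two sides, in electronic energy at M06-2X/def2-TZVP//B3LYP-D3(BJ)/def2-SVP in the gas phase. With B3LYP-D3(BJ)/def2-SVP as the reference, M06-2X/def2-TZVP//B3LYP-D3(BJ)/def2-SVP gives a barrier, counted from the separated molecules, that is 4.6 kcal/mol higher, in electronic energy in the gas phase.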